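Faced with `C[SiH:9](C)[CH2:8][C:5](c1ccc(F)cc1)=[O:4]>>C[SiH:9](C)[O:4][C:5](c1ccc(F)cc1)=[CH2:8]`, the forecaster pictured silicon as pentacoordinate in its passage from C8 to O4, and it mistakenly expected the departing carbon and the incoming oxygen to take the apical positions, though the four-membered ring they form with silicon and C5 lets at most one of them be apical.

As drawn, from left to right, this step is a 1,3-shift of a silyl group from carbon to oxygen.

Read off the drawing, Si9 carries two methyl groups and a hydrogen and is bonded to the methylene carbon C8. C8 is joined to the carbonyl carbon C5, which also bears the fluorophenyl ring. Across the step, Si9-O4 forms and Si9-C8 breaks, while C5-O4 drops to a single bond and C8-C5 rises to a double bond.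

The forecaster reasoned that a stronger silicon-oxygen bond would replace a silicon-carbon bond, and it expected the step to release energy. It thought the hydrogen on silicon would make that centre more accepting of the incoming oxygen, which should lower the barrier somewhat. The forecaster argued that the ring geometry would work the other way. It reasoned that the bond from silicon to C8 would have to stretch for oxygen to bond well. For the transition state, the forecaster pictured that carbon bond as lengthened from a normal single bond and the oxygen contact as a weak dative interaction. The release of energy should push the structure toward the reactant side. The forecaster judged that the constrained ring would force both partial bonds to be well developed, and it concluded that the transition state would be central.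

What the calculation can speak to here is a barrier, two lengths and the position of the transition state. Unless something else is named, an energy here is an enthalpy at ωB97M-V/def2-TZVP on geometries from B3LYP-D3(BJ)/def2-SVP in the gas phase, and a barrier is counted from the minimum at the reactant end of the path.

For the overall change, the calculation has a reaction energy of -7.4 kcal/mol in enthalpy between the minima at the two ends of the path at ωB97M-V/def2-TZVP//B3LYP-D3(BJ)/def2-SVP in the gas phase. The climb comes out as a barrier in enthalpy above the minimum at the reactant end of the path at ωB97M-V/def2-TZVP//B3LYP-D3(BJ)/def2-SVP in the gas phase that comes to 28.1 kcal/mol. The blind forecast of 28.0 kcal/mol for the barrier in enthalpy above the minimum at the reactant end of the path at ωB97M-V/def2-TZVP//B3LYP-D3(BJ)/def2-SVP in the gas phase was 0.1 kcal/mol too low, which counts as a hit.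

The geometry comes next, beginning on the carbon side, where the path opens with Si9-C8 at 1.91 Å at the reactant end of the path. Next comes Si9-C8 at 2.28 Å at the transition state. The forecast of 2.15 Å for Si9-C8 was 0.13 Å too short, which counts as a hit.

On the oxygen side, the optimised structure has Si9-O4 at 1.96 Å. The forecast of 2.05 Å for Si9-O4 was 0.09 Å too long, which counts as a hit. The finished bond shows Si9-O4 at 1.69 Å at the product end of the path.

The electronic side of the step needs its own conventions: charges are IAO charges and bond orders are Wiberg bond orders in the IAO basis, at B3LYP-D3(BJ)/def2-SVP. The path starts from O4 with a charge of -0.43 e at the reactant end of the path and comes to O4 with a charge of -0.52 e at the transition state. Silicon goes from Si9 with a charge of 0.97 e at the reactant end of the path to Si9 with a charge of 1.06 e at the transition state. The methylene carbon goes from C8 with a charge of -0.57 e at the reactant end of the path to C8 with a charge of -0.53 e at the transition state.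

Across the bonds to silicon, the calculation shows an Si9-O4 bond order of 0.43 and an Si9-C8 bond order of 0.39. Between C8, C5 and O4 there are a C8-C5 bond order of 1.35 and a C5-O4 bond order of 1.33.

Along the path the bonds change in one stage. The two forming and breaking bonds have made 55% of their change in bond order on average at the transition state, with a synchronicity of 0.99 at the transition state. The blind forecast that the transition state would be central holds: this is a central transition state.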